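Which bonds have to be made and broken in `C[C:4](/[CH:3]=[N:8]/c1cccc(Cl)c1)=[N+:6]=[N-:7]>>C[c:4]1[cH:3][n:8](-c2cccc(Cl)c2)[n:7][n:6]1`? As drawn, from left to right, this step is a ring closure of an alpha-diazoimine to a 1,2,3-triazole. You have one bond to make: N8-N7, between the imine nitrogen and the terminal nitrogen of the diazo group. And which bond has to break? As drawn, none does; you lose no connection between two atoms anywhere. What do you have on the left? It is an open chain, one molecule with two functions side by side. C4 bears the diazo group, with a double bond to N6, which carries a positive formal charge, and a further double bond from N6 to N7, which carries a negative one. C4 is tied by a single bond to C3, and C3 by a double bond to N8. What do you have on the right? You have one molecule again, a five-membered ring of three nitrogens and two carbons. Going round it you meet C4, C3, N8, N7 and N6, with N6 bonded back to C4. Drawn that way, N8-C3 drops to a single bond, C3-C4 rises to a double bond, and the carbon-nitrogen bond at C4 drops to a single bond. Both formal charges are gone. What sits at the reacting atoms? N8 carries a chlorophenyl ring, with its chlorine in the meta position; C4 carries a methyl group; C3 carries one hydrogen. The two reaction energies told here are taken between the minima at the two ends of the path, as the product side's energy less the reactant side's; throughout this class one molecule becomes another; energies, geometries and harmonic frequencies alike come from B3LYP-D3(BJ)/def2-SVP, gas phase; free energies are for ideal gases at 298.15 K, each species at 1 atm. A correction of +3.9 kcal/mol leads from this step's reaction energy of -20.2 kcal/mol in electronic energy to -16.3 kcal/mol in free energy. Zero-point energy and thermal enthalpy give +1.1 kcal/mol of the correction, the entropy term +2.8 kcal/mol. Class aside, over 550 computed steps in which one molecule becomes another, none larger than 23 non-hydrogen atoms, +0.7 kcal/mol is the median correction, and from -1.8 kcal/mol to +3.6 kcal/mol lie four in five; without a class to go by, the estimate is the electronic reaction energy plus 0.7 kcal/mol, give or take 2.9 kcal/mol. Counting this class alone, 38 steps give a median correction of +3.4 kcal/mol, four in five between +2.9 kcal/mol and +3.9 kcal/mol; this step lies at the upper end of that range. To estimate the reaction energy in free energy of a further step of this class, add 3.4 kcal/mol to its electronic reaction energy and allow 0.5 kcal/mol, that range's farthest reach from its median; a margin here is on the correction alone, not on the reaction energy's own accuracy. For this step the count of molecules alone leads to -19.5 kcal/mol, the calculation to -16.3 kcal/mol: a gap of 3.2 kcal/mol, outside the count's margin of 2.9 kcal/mol. With the class's median instead, -20.2 kcal/mol plus 3.4 kcal/mol makes -16.8 kcal/mol, 0.5 kcal/mol away from the computed -16.3 kcal/mol, inside the class's margin of 0.5 kcal/mol; of the two the class's rule lands nearer.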